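`C[C@H:9]1[S:3][CH:1]=[C:5]1F`

Student: Which bonds change when this sulfur ring opens, and how high is the barrier on the way?

Tutor: The bond that has to break is S3-C9, and the step as drawn runs `C[C@H:9]1[S:3][CH:1]=[C:5]1F>>C/[CH:9]=[C:5](\F)[CH:1]=[S:3]`. Nothing has to be made between atoms that stand apart in the reactant, and every new double bond lies between atoms that are already joined.

Let us read the drawing slowly, one side at a time. The reactant, `C[C@H:9]1[S:3][CH:1]=[C:5]1F`, is a four-membered ring of one sulfur and three carbons. S3 is bonded to C1 and C9, C1 carries a hydrogen and is double-bonded to C5, C5 carries the fluorine, and C9, which carries the methyl group, is bonded to both S3 and C5.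

On the right stands `C/[CH:9]=[C:5](\F)[CH:1]=[S:3]`, an open chain that runs from C9 through C5 and C1 to S3. The methyl group, the fluorine and the hydrogen on C1 stay on their carbons. The left side has one double bond, C1-C5. The right side has two, C5-C9 and S3-C1, with C1-C5 as the single bond between them. So C5-C9 rises to a double bond, S3-C1 rises to a double bond, and C1-C5 drops to a single bond. S3 has two single bonds on the left and one double bond on the right.

As drawn, from left to right, this step is a four-electron ring opening of a 2H-thiete.

The path has a single stage. Now we can walk along that path. What follows is electronic energy at B3LYP-D3(BJ)/def2-SVP in the gas phase, with each barrier counted from the minimum at the reactant end of the path, wherever nothing else is named. Bond orders are Wiberg bond orders in the IAO basis.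

The atoms to watch are S3 and C9. In the calculation, 23% into the stretch of the path in which the bonds change, the electronic energy at B3LYP-D3(BJ)/def2-SVP in the gas phase stands at 16.0 kcal/mol above the minimum at the reactant end of the path; S3-C9 is 2.21 Å long (bond order 0.85).

Where does the transition state lie? The transition state comes at 55% of the stretch of the path in which the bonds change. Judged by how far the bond change has come at the transition state, 46% (under 40% early, over 60% late), the transition state is central; the per cent of the stretch says where it lies on the way, which is another measure.

How high is the barrier? The climb comes out as a 22.6 kcal/mol barrier at B3LYP-D3(BJ)/def2-SVP in the gas phase, in electronic energy, above the minimum at the reactant end of the path. Beside it stands a 28.9 kcal/mol barrier at ωB97M-V/def2-TZVP//B3LYP-D3(BJ)/def2-SVP in the gas phase, in electronic energy, above the minimum at the reactant end of the path.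

At what point on the way does the breaking bond reach the midpoint of its change? S3-C9 reaches half of its change at 57% of the stretch of the path in which the bonds change.

Past the saddle point, we return to S3 and C9. Next, 77% into the stretch of the path in which the bonds change, the electronic energy at B3LYP-D3(BJ)/def2-SVP in the gas phase stands at 18.7 kcal/mol above the minimum at the reactant end of the path; S3-C9 is 2.65 Å long (bond order 0.31).

At 77% of that stretch the path is not yet at its end: the energy there lies 29.0 kcal/mol above the minimum at the product end of the path. The step as a whole comes out with a reaction energy of -10.3 kcal/mol at B3LYP-D3(BJ)/def2-SVP in the gas phase, in electronic energy, between the minima at the two ends of the path.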